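Which bonds are made and broken in `C[C:3]1=[CH:10][CH2:1][CH:9]=[C:4](c2ccoc2)[CH2:11]1>>C[c:3]1[cH:10][cH:1][cH:9][c:4](-c2ccoc2)[cH:11]1.[H][H]`, and what can I take from this step?

As drawn, from left to right, this step is a loss of dihydrogen from a cyclohexa-1,4-diene to an arene.

One bond is new on the product side, H1-H11, and it joins two hydrogens that start on different carbons. Two bonds are gone, H1-C1 and C11-H11. The left side is one molecule, a six-membered carbon ring with two double bonds, C10-C3 and C4-C9. The ring also holds two methylene carbons, C1 and C11, opposite each other. C1 is bonded to C10 and C9, and it carries H1 and one further hydrogen. C11 is bonded to C3 and C4, and it carries H11 and one further hydrogen. C3 bears a methyl group. C4 bears a furan ring, attached through a furan carbon that has no bond to the oxygen. The right side has two molecules. One is dihydrogen, made of H1 and H11. The other is a benzene ring built from the six ring carbons of the left side, with one hydrogen each on C1 and C11, a methyl group on C3 and a furan ring on C4, and C11 stands between those two substituted carbons. C1-C10, C1-C9, C3-C11 and C11-C4 are drawn single on the left and as benzene ring bonds on the right.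

By reaction energy is meant the difference between the separate, relaxed molecules of the two sides; the two levels differ in how the energy is computed, not in the structures: the geometries are those of B3LYP-D3(BJ)/def2-SVP; the energies are electronic, in the gas phase. At B3LYP-D3(BJ)/def2-SVP this step's reaction energy is 1.1 kcal/mol; at ωB97M-V/def2-TZVP it is 3.6 kcal/mol; the shift is +2.5 kcal/mol. For this class (117 counted steps), the same change of level shifts the reaction energy by +2.7 kcal/mol in the median, by +2.3 kcal/mol to +3.5 kcal/mol in eight of ten; among those counted, this step lies inside that span. As to a further step of the class, the estimate of the reaction energy at ωB97M-V/def2-TZVP is the value at B3LYP-D3(BJ)/def2-SVP plus 2.7 kcal/mol; 0.8 kcal/mol is the margin (how far that span reaches from its median); such a margin covers the move from one level to the other and says nothing of the error left at the second. Applied to this step, the rule turns 1.1 kcal/mol into 3.8 kcal/mol (plus 2.7 kcal/mol); the calculation at ωB97M-V/def2-TZVP has 3.6 kcal/mol; the two values lie 0.2 kcal/mol apart, inside the margin.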